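`CC(=O)[C@@H:8]1[O:2][CH2:3]1`

Which of C8-H3, C3-H3 and C8-C3 have to be made, and which broken, in `CC(=O)[C@@H:8]1[O:2][CH2:3]1>>CC(=O)[CH2:8][O+:2]=[CH-:3]`? In this step, as in every member of its class, a carbon-hydrogen bond forms, a carbon-carbon bond breaks, a carbon-hydrogen bond breaks and a carbon-oxygen single bond becomes a double bond; the members are steps that start from one molecule, all from two public data sets and recomputed here. The class takes in which changing bonds share an atom and leaves out all else in a structure; in size the members go up to 10 non-hydrogen atoms.

What is the starting molecule? It is a neutral epoxide, with O2, C3 and C8 in a three-membered ring. O2 links the two ring carbons, each by a single bond. C8 carries an acetyl group and one hydrogen, and it is the stereocentre of the molecule as drawn. C3 carries two hydrogens, and H3 is one of them.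

Where does each change fall? C8-C3 is the ring bond between the two carbons; it breaks, and the ring opens. H3 is the atom shared by the two bonds to hydrogen: C3-H3 breaks and C8-H3 forms. C3-O2 rises to a double bond.

What is new in the product? It is an open chain, an isomer of the epoxide, running from the methyl group through the carbonyl carbon and C8 to O2 and C3. C8 now bears two hydrogens, the former H3 among them, and the stereocentre is gone. C3 is the end of the chain and bears one hydrogen and a formal negative charge. O2, doubly bonded to C3, bears a formal positive charge.

One level throughout, B3LYP-D3(BJ)/def2-SVP, geometries and harmonic frequencies included; 298.15 K, an ideal gas at 1 atm; in this class one molecule passes through the saddle point; each barrier is taken from the minimum at the reactant end of the path. Three terms lead from the electronic barrier to the free energy of activation: zero-point energy, thermal enthalpy, and minus the temperature times the entropy, each as a change. -3.1 kcal/mol: that is the correction of this step, whose barrier is 80.9 kcal/mol in electronic energy and 77.8 kcal/mol in free energy. Counted over 199 of the class's steps, the correction has a median of -4.2 kcal/mol; the middle four fifths reach from -6.1 kcal/mol to -3.2 kcal/mol; the step told here lies over that range. With only the electronic barrier of a further step in hand: take off 4.2 kcal/mol, keep 1.9 kcal/mol as margin; at least four of five counted steps lay inside. 80.9 kcal/mol less 4.2 kcal/mol leaves 76.7 kcal/mol; computed: 77.8 kcal/mol; the gap, 1.1 kcal/mol, lies inside the margin; the margin is the longer of that range's two sides from the median, so a step beyond the end nearer the median can still lie inside it.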